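`C=C/[CH:3]=[N+:8](/C)[O-:7].C[C:4]#[C:9]Br`

Notes to self on what "the barrier" means for one cycloaddition. Two bonds have to be made: C3-C4 forms and O7-C9 forms. Nothing is cut outright. The reactants are `C=C/[CH:3]=[N+:8](/C)[O-:7]` and `C[C:4]#[C:9]Br`, and the product is `C=C[C@H:3]1[N:8](C)[O:7][C:9](Br)=[C:4]1C`. As drawn, C3-N8 drops to a single bond. The alkyne bond C4-C9 ends up drawn as a double bond. In the reactant N8 carries the formal plus and O7 the formal minus, and both charges are gone in the product. The product ring has five members, with the bromine on C9, a methyl group on C4 and the vinyl group on C3. At the transition state the reacting atoms form a ring of five atoms.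

Open questions before any energy goes down. How high is the saddle point? How does that height depend on which kind of energy I quote? How does it depend on the level and on the medium?

Convention for these notes: the level is ωB97M-V/def2-TZVP//B3LYP-D3(BJ)/def2-SVP in the gas phase and the energies are given in electronic energy, unless something else is named; a barrier is counted from the separated molecules. In that convention the calculation gives a barrier in electronic energy above the separated molecules at ωB97M-V/def2-TZVP//B3LYP-D3(BJ)/def2-SVP in the gas phase that comes to 15.3 kcal/mol.

Now the kinds of energy. Zero-point energy is the vibrational energy that a molecule keeps even in its ground vibrational state. With it included I get a barrier in electronic energy with zero-point energy above the separated molecules at ωB97M-V/def2-TZVP//B3LYP-D3(BJ)/def2-SVP in the gas phase that comes to 16.2 kcal/mol. As a shift, going from electronic energy to electronic energy with zero-point energy at B3LYP-D3(BJ)/def2-SVP in the gas phase moves the barrier, counted from the separated molecules, by 1.0 kcal/mol, which counts as about the same. Next comes a barrier in enthalpy above the separated molecules at ωB97M-V/def2-TZVP//B3LYP-D3(BJ)/def2-SVP in the gas phase that comes to 15.7 kcal/mol. Then the free energy, and here going from electronic energy to free energy (harmonic, 1 atm) at B3LYP-D3(BJ)/def2-SVP in the gas phase raises the barrier, counted from the separated molecules, by 12.9 kcal/mol. The value to write down is a barrier in free energy (harmonic, 1 atm) above the separated molecules at ωB97M-V/def2-TZVP//B3LYP-D3(BJ)/def2-SVP in the gas phase that comes to 28.2 kcal/mol. Treating the low modes differently leaves me with a barrier in free energy (low modes after Grimme, 1 atm) above the separated molecules at ωB97M-V/def2-TZVP//B3LYP-D3(BJ)/def2-SVP in the gas phase that comes to 28.6 kcal/mol. Changing the standard state in the harmonic treatment yields a barrier in free energy (harmonic, 1 M) above the separated molecules at ωB97M-V/def2-TZVP//B3LYP-D3(BJ)/def2-SVP in the gas phase that comes to 26.3 kcal/mol. Both changes at once lead to a barrier in free energy (low modes after Grimme, 1 M) above the separated molecules at ωB97M-V/def2-TZVP//B3LYP-D3(BJ)/def2-SVP in the gas phase that comes to 26.7 kcal/mol.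

Now the level of theory, keeping the same geometries. Side by side, the barrier in electronic energy above the separated molecules in the gas phase, always with the saddle point and the minima on both sides as optimised at B3LYP-D3(BJ)/def2-SVP, comes to 11.5 kcal/mol at B3LYP-D3(BJ)/def2-SVP, 12.2 kcal/mol at M06-2X/6-31G(d), 14.2 kcal/mol at PBE0-D3(BJ)/def2-TZVP and 15.3 kcal/mol at ωB97M-V/def2-TZVP. Against the level of the geometry, in electronic energy in the gas phase, the change from B3LYP-D3(BJ)/def2-SVP to M06-2X/6-31G(d)//B3LYP-D3(BJ)/def2-SVP moves the barrier, counted from the separated molecules, by 0.7 kcal/mol, which counts as about the same. Likewise, in electronic energy in the gas phase, the change from B3LYP-D3(BJ)/def2-SVP to PBE0-D3(BJ)/def2-TZVP//B3LYP-D3(BJ)/def2-SVP raises the barrier, counted from the separated molecules, by 2.7 kcal/mol.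

Finally the medium, with four continuum models to go through. For toluene, going from the gas phase to a conductor-like polarizable continuum model of toluene at B3LYP-D3(BJ)/def2-SVP, in electronic energy, raises the barrier, counted from the separated molecules, by 1.6 kcal/mol. With the other toluene model, going from the gas phase to the SMD (solvation model based on density) continuum model of toluene at B3LYP-D3(BJ)/def2-SVP, in electronic energy, raises the barrier, counted from the separated molecules, by 1.7 kcal/mol. For acetonitrile, going from the gas phase to a conductor-like polarizable continuum model of acetonitrile at B3LYP-D3(BJ)/def2-SVP, in electronic energy, raises the barrier, counted from the separated molecules, by 2.8 kcal/mol. With the other acetonitrile model, going from the gas phase to the SMD (solvation model based on density) continuum model of acetonitrile at B3LYP-D3(BJ)/def2-SVP, in electronic energy, raises the barrier, counted from the separated molecules, by 2.2 kcal/mol.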